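In the azine `[cH:3]1[cH:10][n:8][n:9][cH:11][n:4]1`, a six-membered ring of three carbon and three nitrogen atoms, the reacting carbon C10 has N8 and C3 as ring neighbours, and the reacting carbon C11 has N9 and N4 as ring neighbours; each of these two carbons bears one hydrogen. In the alkene `CC(C)(C)C(=O)[CH:2]=[CH2:1]`, C1 is a terminal methylene carbon, while C2 bears one hydrogen and the carbonyl group of a ketone whose other side is a tert-butyl group. The product as drawn is `CC(C)(C)C(=O)[C@@H:2]1[C@@H:10]2[CH:3]=[N:4][C@@H:11]([N:9]=[N:8]2)[CH2:1]1`. As drawn, from left to right, this step is a Diels-Alder reaction of an azine with an alkene. Two bonds form, C10-C2 and C11-C1, and no bond breaks in the drawing. C10 is now the ring neighbour of the carbon that bears the carbonyl group, and C11 that of the methylene carbon. Each of N8-N9 and C3-N4 rises to a double bond. Each of C2-C1, C10-N8, N9-C11, C3-C10 and C11-N4 drops to a single bond. The product is bicyclic: C10 and C11 are its bridgeheads, linked by three bridges of two atoms each, namely C3 and N4, N8 and N9, and C2 and C1. All energies are electronic energies in the gas phase; one set of geometries, optimised at B3LYP-D3(BJ)/def2-SVP, serves both levels; each reaction energy is taken between the separate, relaxed molecules of the two sides. At M06-2X/def2-TZVP this step's reaction energy is -17.0 kcal/mol; at ωB97M-V/def2-TZVP it is -19.6 kcal/mol; the shift is -2.6 kcal/mol. Over 586 counted steps of this class, the median shift is -3.1 kcal/mol and eight of ten fall between -3.7 kcal/mol and -2.6 kcal/mol; among those counted, this step lies at the upper end of that span. With a further step of this class in hand, the class's rule gives that step's reaction energy at ωB97M-V/def2-TZVP as the one at M06-2X/def2-TZVP less 3.1 kcal/mol, usually to within 0.6 kcal/mol, as far as that span reaches from the median; the margin is on the shift between the two levels alone, not on how accurate either level is. On this step: -17.0 kcal/mol less 3.1 kcal/mol gives -20.1 kcal/mol, against -19.6 kcal/mol at ωB97M-V/def2-TZVP, 0.5 kcal/mol away, inside the margin.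

How often such an estimate holds was counted on some computed cases of the class; for further cases it may hold less often.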